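Given `O(CC)C(C1[C@@H](C2C(=O)C(CCC=2NC=1C)(C)C)c1[c:3](c(cc(c1)Br)[N+](=O)[O-])[O-:6])=O.C[CH2:8][Br:7]>>c1c([N+](=O)[O-])[c:3](c(cc1Br)[C@@H]1C2C(=O)C(C)(C)CCC=2NC(C)=C1C(OCC)=O)[O:6][CH2:8]C.[Br-:7]`, the forecaster pictured a backside attack of O6 on C8, with O6, C8 and Br7 close to a straight line. As drawn, the step is an SN2 attack on an alkyl halide by an aryloxide. In the reactants O6 bears the formal negative charge on the ring carbon C3 and C8 bears Br7; in the products O6 is bonded to C8 and Br7 stands apart as bromide.

The forecaster reasoned that the oxygen would be a poor nucleophile for an anion. It argued that the charge would be spread into the ring and especially into the ortho nitro group. It thought that the para bromine would withdraw a little more. The forecaster thought the dihydropyridine unit on the other ortho position would hinder the oxygen slightly. The forecaster judged that the methyl group on C8 would add a further penalty compared with a methyl halide. It expected the nitro stabilisation and the extra carbon to make the barrier clearly higher than for a plain phenoxide.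

The forecaster argued that a stabilised, weakly basic oxygen would make the step less exothermic. It reasoned that delocalised charge would have to be concentrated on a departing bromide. That should push the transition state later and stretch the carbon-bromine bond clearly beyond its normal length. The forecaster expected O6-C8 in the transition structure to remain well beyond its length in the product.

The energies and structures were taken from OrbMol v2 (a neural network potential). Throughout, the scale is gas-phase electronic energy, from the partners' complex, if nothing else is said. For this step the calculation returns a 23.1 kcal/mol barrier. The blind guess of 20.0 kcal/mol for the barrier was 3.1 kcal/mol too low. The path began from a single initial conformer.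

As for the bonds, GFN2-xTB gave the Wiberg bond orders and the charges. The optimised saddle point shows O6-C8 with a bond order of 0.33 at the saddle, C8-Br7 with a bond order of 0.49 and C3-O6 with a bond order of 1.35.

Turning to distances, the computed structures show O6-C8 at 1.44 Å at the path's end and O6-C8 measuring 1.98 Å at the transition state. The forecast of 1.97 Å for O6-C8 came out 0.01 Å too short. On the bromide side the computation gives C8-Br7 at 1.98 Å at the reactant end of the path and C8-Br7 measuring 2.52 Å at the transition state. The guess of 2.38 Å for C8-Br7 ended up 0.14 Å too short. The potential imitates ωB97M-V in def2-TZVPD.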